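Here is the step, and you begin with the groups on and next to its reacting atoms: `[H]/N=[C:9](\C/[C:8](C(=O)O)=[N:5]/[H])[CH2:7][OH:4]>>[O:4]=[CH2:7].[H]/N=[C:9]1\C[C:8]1(C(=O)O)[NH2:5]`. What is called its class here: steps of two public data sets, computed anew, whose bonds form, break and change in order between the same elements and in the same pattern as this one's. What sits on C9? An imine group with one hydrogen on its nitrogen, a hydroxymethyl group whose carbon is C7, and a methylene group. And what sits on C8? That same methylene group, a carboxylic acid group, and a second imine group, whose nitrogen is N5 and which also carries one hydrogen. As drawn, C8 and C9 share no bond: one methylene carbon stands between them. H4 is the hydroxyl hydrogen, on O4, and O4 is bonded to C7. No atom in the drawn structures carries a formal charge.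

Which bonds change? Two bonds form, C8-C9 and N5-H4. Two bonds break, C7-C9 and O4-H4. C7-O4 rises to a double bond, and C8-N5 drops to a single bond. So C9 exchanges one carbon partner for another, C7 for C8, and H4 passes from O4 to N5. Which atoms stand outside all of this? The methylene carbon, the nitrogen on C9 and the carboxylic acid group keep their bonds as drawn. At the saddle point the reacting atoms form a ring of six atoms, running through C9, C8, N5, H4, O4 and C7.

What comes out? One molecule goes in and two leave. C7 and O4 make up formaldehyde. The other product holds a three-membered carbon ring, closed by the new C8-C9 bond, and C8 now bears an amino group beside its carboxylic acid group.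

Electronic energies in the gas phase, barriers from the minimum at the reactant end of the path; both levels on geometries from B3LYP-D3(BJ)/def2-SVP. From B3LYP/def2-SVP to B3LYP-D3(BJ)/def2-SVP this step's barrier goes from 68.9 kcal/mol to 68.3 kcal/mol: by -0.6 kcal/mol. Among the 31 steps of its class computed alike the median move is -0.7 kcal/mol; between -1.4 kcal/mol and +0.1 kcal/mol lie eight of ten: this step lies inside that span. A next step of this class computed alike: its barrier at B3LYP/def2-SVP plus the class's median, give or take 0.8 kcal/mol, is what to expect at B3LYP-D3(BJ)/def2-SVP: it held in eight of ten or more of these steps. This step's own sum, 68.2 kcal/mol, misses its barrier at B3LYP-D3(BJ)/def2-SVP by 0.1 kcal/mol: within the allowance; without the median added the miss is 0.6 kcal/mol; this step is one of the 31 steps counted. On the same geometries the more reliable ωB97M-V/def2-TZVP gives this step a barrier of 76.7 kcal/mol.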